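`CC(C)(C)[N+:9](=[CH2:1])[O-:5].OC[C:8]#[CH:7]>>CC(C)(C)[N:9]1[CH2:1][C:8](CO)=[CH:7][O:5]1`

`CC(C)(C)[N+:9](=[CH2:1])[O-:5].C[C:8]#[CH:7]>>CC(C)(C)[N:9]1[CH2:1][C:8](C)=[CH:7][O:5]1`

Each of the two reactions drawn here, read from left to right, is a 1,3-dipolar cycloaddition of a nitrone to an alkyne.

One group separates the two drawings: the hydroxymethyl member has a hydroxymethyl group on C8 of the alkyne, and the methyl member has a methyl group on that atom. The nitrone is the same molecule in both. Its methylene end C1 is double-bonded to N9, N9 also carries a tert-butyl group and has a formal positive charge, and O5 is bonded to N9 and has a formal negative charge. Each alkyne is terminal: C8 and C7 share the triple bond, C7 has a hydrogen, and C8 has the varied group.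

For both members, C1-C8 forms and O5-C7 forms. C1-N9 drops to a single bond and C8-C7 drops to a double bond. No bond breaks outright in the drawing. The varied group stands directly on a reacting atom, C8, the alkyne carbon that bonds to C1.

Each product is a neutral five-membered ring, running N9, C1, C8, C7, O5 and back to N9. C1 is now a ring methylene, C7 keeps its hydrogen, the tert-butyl group stays on N9, and C8 has the hydroxymethyl or methyl group.

A barrier means, for both members, the height above the separated molecules; the numbers compared are electronic energies at B3LYP-D3(BJ)/def2-SVP; both media use one set of geometries, optimised in the gas phase; at 1.0 kcal/mol or less a gap counts as too close to call.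

The barriers in the gas phase are 7.7 kcal/mol for the hydroxymethyl member and 11.3 kcal/mol for the methyl member, a gap of 3.6 kcal/mol with the hydroxymethyl member as the lower.

In a conductor-like polarizable continuum model of acetonitrile the calculation gives 10.9 kcal/mol for the hydroxymethyl member and 14.6 kcal/mol for the methyl member, a gap of 3.7 kcal/mol with the hydroxymethyl member as the lower.

From the gas phase to the conductor-like model of acetonitrile the hydroxymethyl member's barrier moves by +3.2 kcal/mol and the methyl member's by +3.3 kcal/mol; the methyl member's barrier less the hydroxymethyl member's makes a gap of +3.6 kcal/mol before the change and of +3.7 kcal/mol after, a move of 0.1 kcal/mol.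

For the 334 pairs counted in this class, which 339 reactions make up, a single barrier moves by a median of 4.0 kcal/mol, the gap of a pair by a median of 0.4 kcal/mol, signs left aside; eight of ten gaps stay within 0.8 kcal/mol; where the gap is called in the gas phase, in 224 pairs, the order holds in the conductor-like model of acetonitrile in 197, turns in 1 and is too close to call in 26; the count takes in this pair too.

With a further pair of the class in view, the gap in the gas phase stands for the gap in the conductor-like model of acetonitrile, give or take 0.8 kcal/mol in eight cases of ten; the barriers themselves move at least twice as far: 4.0 kcal/mol in the median against 0.4 kcal/mol; the 0.8 kcal/mol comes from the spread of the gaps' moves and says nothing of the error of the continuum model.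

This pair's own move of the gap, 0.1 kcal/mol, lies within the 0.8 kcal/mol that covers eight cases of ten; the hydroxymethyl member has the lower barrier in the gas phase and in the conductor-like model of acetonitrile alike: the order holds.

How often such an estimate holds was counted on some computed cases of the class; for further cases it may hold less often.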